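`[C-:2]#[O+:4].C/C=[C:8](\N)[NH:3]O`

The alkene carbon C8 of `C/C=[C:8](\N)[NH:3]O` carries an amino group and the nitrogen N3, which bears one hydrogen and a hydroxyl group; across the double bond from C8 stands a carbon with a methyl group and one hydrogen. The partner `[C-]#[O+]` is carbon monoxide. The step as drawn is `[C-:2]#[O+:4].C/C=[C:8](\N)[NH:3]O>>C/C=[C:8](\N)[C:2](=[O:4])[NH:3]O`. This step is classed by the bonds that change in it: a carbon-carbon bond forms, a carbon-nitrogen bond forms, a carbon-nitrogen bond breaks and a carbon-oxygen triple bond becomes a double bond; the other members are steps that start from two molecules, taken from a public data set and computed anew, that share this pattern. Of a structure only the changing bonds, and which of them have an atom in common, decide on membership; 10 non-hydrogen atoms is the largest member's size. Carbon monoxide is drawn with a formal negative charge on C2, a formal positive charge on O4 and a triple bond between them, and C2 has no other neighbour. In the other reactant, a single bond joins the alkene carbon to the nitrogen. N3-C8 breaks, C2-C8 forms and N3-C2 forms: the carbon of carbon monoxide enters between two atoms that are neighbours in the reactant. C2-O4 drops to a double bond. At the saddle point, three of the four labelled atoms form a ring, and the remaining labelled atom lies outside it. New in the product `C/C=[C:8](\N)[C:2](=[O:4])[NH:3]O` is a carbonyl group at C2, bonded to C8 on one side and to N3 on the other, and the two formal charges are gone. Electronic energies in the gas phase, barriers from the separated molecules; both levels on geometries from B3LYP-D3(BJ)/def2-SVP. +11.5 kcal/mol: by so much this step's barrier moves from B3LYP-D3(BJ)/def2-SVP, 57.3 kcal/mol, to ωB97M-V/def2-TZVP, 68.8 kcal/mol. That move has a median of +8.7 kcal/mol in its class (68 steps computed alike) and runs from +6.4 kcal/mol to +11.5 kcal/mol in eight of ten: this step lies at the upper edge of that span. Take the barrier at B3LYP-D3(BJ)/def2-SVP of a next step computed alike and add the median of its class; the barrier at ωB97M-V/def2-TZVP should lie within 2.8 kcal/mol of that: the sum lay that near in eight of ten or more of the steps counted. On this step itself the barrier at B3LYP-D3(BJ)/def2-SVP lies 11.5 kcal/mol from the one at ωB97M-V/def2-TZVP; the median added brings it to 66.0 kcal/mol, 2.8 kcal/mol away: within the allowance. This step is one of the 68 steps counted.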